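`C[C:5]([O:8][C@@H:3](c1ccoc1)[CH:1]=[CH2:4])=[CH2:2]`

Two bonds carry the step. C2-C4 forms between the two methylene ends, and O8-C3 breaks at the carbon that bears the furyl ring. The reactant is `C[C:5]([O:8][C@@H:3](c1ccoc1)[CH:1]=[CH2:4])=[CH2:2]`, an ether in which O8 links C5 to C3.

What becomes of the bonds between these two sites? As drawn, C5-O8 rises to a double bond and C3-C1 rises to a double bond. C2-C5 drops to a single bond, and C1-C4 drops to a single bond. The product is the ketone `C[C:5](=[O:8])[CH2:2][CH2:4]/[CH:1]=[CH:3]\c1ccoc1`.

What shape do the reacting atoms take at the saddle point? C2, C5, O8, C3, C1 and C4 form a ring of six atoms there, and the calculation finds it as a chair. The saddle point and the minima on both sides were optimised at B3LYP-D3(BJ)/def2-SVP in the gas phase; every other level named below is a single point on those structures.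

How high is the barrier, and how far does its value depend on the level that is asked? A convention comes in here: barriers are counted from the reactant at its lowest located minimum; unless something else is named they are given in electronic energy, in the gas phase, at B3LYP-D3(BJ)/def2-SVP.

What does the dispersion term do to the number at the geometry's own level? In the calculation, at B3LYP-D3(BJ)/def2-SVP, in electronic energy, the D3(BJ) dispersion term lowers the barrier, counted from the reactant at its lowest located minimum, by 4.3 kcal/mol.

What does another basis set with the same functional do? Here, set against B3LYP-D3(BJ)/def2-SVP, B3LYP-D3(BJ)/6-31G(d)//B3LYP-D3(BJ)/def2-SVP lowers the barrier, counted from the reactant at its lowest located minimum, by 1.8 kcal/mol, both in electronic energy in the gas phase.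

Next come the two levels built on a different functional. For the one with the geometry's basis set, set against B3LYP-D3(BJ)/def2-SVP, PBE0-D3(BJ)/def2-SVP//B3LYP-D3(BJ)/def2-SVP raises the barrier, counted from the reactant at its lowest located minimum, by 3.3 kcal/mol, both in electronic energy in the gas phase. With the other basis set, set against B3LYP-D3(BJ)/def2-SVP, PBE0-D3(BJ)/def2-TZVP//B3LYP-D3(BJ)/def2-SVP raises the barrier, counted from the reactant at its lowest located minimum, by 2.5 kcal/mol, both in electronic energy in the gas phase.

One level remains to be asked about. For it, set against B3LYP-D3(BJ)/def2-SVP, ωB97X-D/def2-TZVP//B3LYP-D3(BJ)/def2-SVP raises the barrier, counted from the reactant at its lowest located minimum, by 6.5 kcal/mol, both in electronic energy in the gas phase.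

How much energy does the step set free? The optimised structures yield a reaction energy of -24.4 kcal/mol in electronic energy between the separate, relaxed molecules of the two sides at B3LYP-D3(BJ)/def2-SVP in the gas phase. The single point that leaves out the dispersion term has a reaction energy of -24.4 kcal/mol in electronic energy between the separate, relaxed molecules of the two sides at B3LYP/def2-SVP//B3LYP-D3(BJ)/def2-SVP in the gas phase. The remaining single points on the same structures were left aside here, and the question now goes back to the saddle point.

What, then, are the barriers themselves? For this one chair saddle point, the barrier in electronic energy above the reactant at its lowest located minimum in the gas phase, always with the saddle point and the minima on both sides as optimised at B3LYP-D3(BJ)/def2-SVP, comes to 23.5 kcal/mol at B3LYP-D3(BJ)/def2-SVP, 27.8 kcal/mol at B3LYP/def2-SVP, 21.8 kcal/mol at B3LYP-D3(BJ)/6-31G(d), 26.8 kcal/mol at PBE0-D3(BJ)/def2-SVP, 26.0 kcal/mol at PBE0-D3(BJ)/def2-TZVP and 30.0 kcal/mol at ωB97X-D/def2-TZVP.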